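`O=S(=O)(c1ccccc1)[N:4]=[N+:2]=[N-:1].O=C[CH:3]=[CH2:9]`

I have two bonds to make: N4-C9 and N1-C3. As drawn, nothing has to break outright. C9-C3 drops to a single bond. N4-N2 drops to a single bond. I write the step down now: `O=S(=O)(c1ccccc1)[N:4]=[N+:2]=[N-:1].O=C[CH:3]=[CH2:9]>>O=C[C@H:3]1[N:1]=[N:2][N:4](S(=O)(=O)c2ccccc2)[CH2:9]1`. As drawn, from left to right, this step is a 1,3-dipolar cycloaddition of an azide to an alkene.

I read the left side first. N4 carries the phenylsulfonyl group. N2 is the middle nitrogen, with the formal plus charge. N1 is the terminal nitrogen, with the formal minus charge. In the other molecule, C3 carries the aldehyde group and C9 is the methylene end. Now the right side. N4 is bonded to C9 and N1 is bonded to C3, so the drawing fixes which end of the azide goes to which carbon. C3 is also bonded to C9, N1 to N2 and N2 to N4, so a five-membered ring closes. The sulfonyl group stays on N4. The aldehyde group stays on C3. The drawn product has no formal charges left. I keep that map.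

One shape detail goes with the transition state. Its reacting atoms form a ring of five atoms, and it is s-cis: the carbonyl group on C3 has its oxygen on the same side of its bond to C3 as the double bond C9-C3.

Before I walk the path, I fix my terms. Unless something else is named, an energy here is an electronic energy at B3LYP-D3(BJ)/def2-SVP in the gas phase, and a barrier is counted from the complex of the two partners. By bond order is meant the Wiberg bond order in the IAO basis.

Now the path itself. The path has a single stage. The two gaps to watch are N4-C9 and N1-C3. 4% into the stretch of the path in which the bonds change, the electronic energy at B3LYP-D3(BJ)/def2-SVP in the gas phase stands at 7.4 kcal/mol above the complex of the two partners; N4-C9 is 2.47 Å long (bond order 0.08), N1-C3 is 2.78 Å long (0.03).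

Where does the transition state lie on that stretch? The transition state lies at 46% of the stretch of the path in which the bonds change. How high does it stand? The calculation gives a barrier in electronic energy above the complex of the two partners at B3LYP-D3(BJ)/def2-SVP in the gas phase that comes to 17.0 kcal/mol. Beside it stands a barrier in electronic energy above the complex of the two partners at ωB97M-V/def2-TZVP//B3LYP-D3(BJ)/def2-SVP in the gas phase that comes to 20.9 kcal/mol. How far have the bond changes come at that saddle point? Judged by how far the bond changes have come at the transition state, 37% on average (under 40% early, over 60% late), the transition state is early; the per cent of the stretch says where it lies on the way, which is another measure.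

I walk on along the path. I read N4-C9 and N1-C3 once more. 76% into the stretch of the path in which the bonds change, the electronic energy at B3LYP-D3(BJ)/def2-SVP in the gas phase stands at 4.4 kcal/mol above the complex of the two partners; N4-C9 is 1.63 Å long (bond order 0.82), N1-C3 is 1.97 Å long (0.65). At 76% of that stretch the path is not yet at its end: the energy there lies 20.4 kcal/mol above the minimum at the product end of the path. The step carries a reaction energy in electronic energy between the minima at the two ends of the path at B3LYP-D3(BJ)/def2-SVP in the gas phase that comes to -16.0 kcal/mol.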